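How high is the barrier of the step `[H]/[N:5]=[CH:2]\CN.O=[CH:9]O>>NC[CH2:2][NH:5][C:9](=O)O`, and what margin does a further step of its class call for?

In `[H]/[N:5]=[CH:2]\CN`, an imine, the reacting carbon C2 bears one hydrogen and an aminomethyl group, and a double bond joins it to N5, which bears one hydrogen of its own. The double bond is drawn with that hydrogen and the aminomethyl group on the same side. The second molecule, `O=[CH:9]O`, is formic acid: its carbon C9 bears H9, a doubly bonded oxygen and a hydroxyl group.

A carbon-hydrogen bond forms, a carbon-nitrogen bond forms, a carbon-hydrogen bond breaks and a carbon-nitrogen double bond becomes a single bond: this pattern the step shares with the other members of its class, steps that start from two molecules, all from a public data set, all recomputed at one level. The sorting looks at the changing bonds and at which of them share an atom, at nothing beyond in the molecules; the members hold up to 9 non-hydrogen atoms.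

Here the two molecules exchange partners at one bond of each. C9-H9 breaks and C2-H9 forms, which places on the imine carbon the hydrogen that formic acid held on its carbon. In the same step N5-C9 forms, and C2-N5 drops to a single bond. The reacting atoms C2, N5, C9 and H9 form a ring of four atoms at the saddle point. The product `NC[CH2:2][NH:5][C:9](=O)O` is a carbamic acid, and it is one molecule where there were two. C2 now bears two hydrogens, the aminomethyl group and N5. N5 bears C2, C9 and one hydrogen. C9 bears N5 in place of H9, next to its doubly bonded oxygen and its hydroxyl group.

In this class two molecules meet at the saddle point; level, geometries and harmonic frequencies: B3LYP-D3(BJ)/def2-SVP; ideal gases, 298.15 K, 1 atm each; barriers count from the separated molecules. To the electronic barrier are added the changes in zero-point energy and thermal enthalpy and the entropy term, which is minus the temperature times the change in entropy. This step has an electronic barrier of 61.6 kcal/mol; in free energy it stands at 72.3 kcal/mol: a correction of +10.7 kcal/mol. Two molecules become one unit at the saddle point, so free motion turns into vibration: the entropy term alone comes to +12.5 kcal/mol. Four in five of 31 counted steps of the class show a correction from +10.3 kcal/mol to +13.1 kcal/mol, median +11.3 kcal/mol; this step's correction lies inside that range. For a further step of the class: its electronic barrier plus 11.3 kcal/mol, margin 1.8 kcal/mol: enough in at least four of five counted steps. Checked on this step itself: 72.9 kcal/mol from the rule, 72.3 kcal/mol from the calculation, a distance of 0.6 kcal/mol, inside the margin.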